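Note to self: look at the groups first. In `O=c1o[cH:6][cH:2][cH:7][cH:8]1.CO[CH:5]=[CH2:4]>>CO[C@H:5]1[C@@H:8]2C(=O)O[C@@H:6]([CH:2]=[CH:7]2)[CH2:4]1`, C6 carries the ring oxygen, C8 sits next to the carbonyl carbon, and C5 carries the methoxy group, with C4 a plain methylene end. The ring partner has six ring atoms, five carbons and one oxygen. C6 and C8 are joined through C2 and C7 on one side and through the lactone group on the other, so the product is a bridged bicycle with the lactone as one bridge. Two bonds form, C8-C5 and C6-C4, while C5-C4, C6-C2 and C7-C8 drop to single bonds and C7-C2 rises to a double bond.

As drawn, from left to right, this step is a Diels-Alder reaction of a 2-pyrone with an alkene.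

From the structures the forecaster reasoned that the ring would have to give up its ring stabilisation, which should raise the cost above that of a plain diene. The forecaster thought the methoxy group should make the vinyl partner a donor, and the lactone carbonyl should make the ring an acceptor. It reasoned that this match should lower the barrier. For the overall energy, the forecaster judged that two sigma bonds replacing two pi bonds should pay strongly. It expected the lost ring stabilisation and the bicyclic lactone bridge to reduce that gain.

Convention for everything below: unless the sentence names something else, read every energy as electronic energy at ωB97M-V/def2-TZVP on geometries from B3LYP-D3(BJ)/def2-SVP in the gas phase and every barrier as measured from the separated molecules.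

The saddle point stands at a barrier of 20.3 kcal/mol in electronic energy above the separated molecules at ωB97M-V/def2-TZVP//B3LYP-D3(BJ)/def2-SVP in the gas phase. The blind forecast of 23.0 kcal/mol for the barrier in electronic energy above the separated molecules at ωB97M-V/def2-TZVP//B3LYP-D3(BJ)/def2-SVP in the gas phase lies 2.7 kcal/mol over the calculated value.

From where is that counted? The separated molecules are one zero, and the complex of the two partners is the other. The complex as zero gives a barrier of 22.6 kcal/mol in electronic energy above the complex of the two partners at ωB97M-V/def2-TZVP//B3LYP-D3(BJ)/def2-SVP in the gas phase. The gap between the zeros can also be read at the level of the geometries. Counted from the complex of the two partners the barrier in electronic energy at B3LYP-D3(BJ)/def2-SVP in the gas phase is 3.7 kcal/mol higher than counted from the separated molecules. One caution: in a basis of this size each partner borrows the other's basis functions once the two are close, which lowers the complex and the transition state by a few kcal/mol against the separated molecules (basis-set superposition).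

Now the level, with the geometries left alone. With the saddle point and the minima on both sides kept as optimised at B3LYP-D3(BJ)/def2-SVP, the barrier in electronic energy above the separated molecules in the gas phase comes to 15.6 kcal/mol at B3LYP-D3(BJ)/def2-SVP, 23.4 kcal/mol at B3LYP/6-31G(d), 15.4 kcal/mol at B3LYP-D3(BJ)/6-31G(d), 19.1 kcal/mol at B3LYP-D3(BJ)/def2-TZVP and 20.3 kcal/mol at ωB97M-V/def2-TZVP. Three of these get their own comparison with the level of the geometries. First, from B3LYP-D3(BJ)/def2-SVP to B3LYP/6-31G(d)//B3LYP-D3(BJ)/def2-SVP the barrier, counted from the separated molecules, rises by 7.8 kcal/mol; both barriers are in electronic energy in the gas phase. Second, from B3LYP-D3(BJ)/def2-SVP to B3LYP-D3(BJ)/6-31G(d)//B3LYP-D3(BJ)/def2-SVP the barrier, counted from the separated molecules, moves by 0.2 kcal/mol: the two values count as about the same; both barriers are in electronic energy in the gas phase. Third, from B3LYP-D3(BJ)/def2-SVP to B3LYP-D3(BJ)/def2-TZVP//B3LYP-D3(BJ)/def2-SVP the barrier, counted from the separated molecules, rises by 3.5 kcal/mol; both barriers are in electronic energy in the gas phase.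

Last, where the step leads. The path shows a -24.9 kcal/mol reaction energy in electronic energy between the minima at the two ends of the path at ωB97M-V/def2-TZVP//B3LYP-D3(BJ)/def2-SVP in the gas phase. Its geometries alone give a -18.5 kcal/mol reaction energy in electronic energy between the minima at the two ends of the path at B3LYP-D3(BJ)/def2-SVP in the gas phase. The two sides give a -27.2 kcal/mol reaction energy in electronic energy between the separate, relaxed molecules of the two sides at ωB97M-V/def2-TZVP//B3LYP-D3(BJ)/def2-SVP in the gas phase. The blind forecast of -20.0 kcal/mol for the reaction energy in electronic energy between the separate, relaxed molecules of the two sides at ωB97M-V/def2-TZVP//B3LYP-D3(BJ)/def2-SVP in the gas phase lies 7.2 kcal/mol over the calculated value.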